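Exam question: what happens, bond by bond and in energy, when the step `C1CC([C:7]2=[CH:4][CH:2]=[CH:5][CH2:1][S:3]2)C1>>C1CC([C:7](=[S:3])/[CH:4]=[CH:2]\[CH:5]=[CH2:1])C1` is followed from left to right?

The drawn ring on the left is six-membered and holds one sulfur atom. That sulfur is S3, bonded on one side to the methylene carbon C1 and on the other to C7. C7 carries the cyclobutyl group and a double bond to C4. C1 is joined to C5, and C5 carries a double bond to C2, which is joined to C4. On the right the ring is gone: S3 is a terminal thiocarbonyl sulfur on C7, and C1 is a methylene end on C5. S3-C1 breaks. S3-C7 rises to a double bond, C1-C5 rises to a double bond, and C2-C4 rises to a double bond. C5-C2 drops to a single bond, and C4-C7 drops to a single bond.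

The step drawn here, read from left to right, is a six-electron ring opening of a 2H-thiopyran, in which the bond from sulfur to the saturated ring carbon breaks, to an open-chain thiocarbonyl compound with a cis middle double bond.

From the structures one would expect a carbon-sulfur double bond to be a poor trade for a carbon-sulfur single bond plus a ring. The forecaster reasoned that the open chain should therefore lie above the ring and that the barrier should be demanding. It argued that the weak sulfur-carbon bond to be broken and the cyclobutyl group should offset part of that cost. The forecaster pictured a transition state with the breaking bond already stretched and the double bonds largely shifted. It reasoned that this transition state should resemble the open chain and be late. A single transition state with no intermediate would carry the bond breaking and the shift of the double bonds, so the path should run in one stage.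

Unless something else is named, an energy here is an electronic energy at B3LYP-D3(BJ)/def2-SVP in the gas phase and a barrier is counted from the minimum at the reactant end of the path. The bond orders are of Wiberg's kind, in the IAO basis and the charges are IAO charges.

Take S3-C1, the bond drawn as breaking: at 24% of the stretch of the path in which the bonds change, the electronic energy at B3LYP-D3(BJ)/def2-SVP in the gas phase is 16.6 kcal/mol above the minimum at the reactant end of the path, with S3-C1 at 2.16 Å (bond order 0.83).

Where does the transition state lie? 70% of the stretch of the path in which the bonds change lies before the transition state. The blind forecast that the transition state would be late holds: judged by how far the bond change has come at the transition state, 74% (under 40% early, over 60% late), the transition state is late; the per cent of the stretch says where it lies on the way, which is another measure.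

Where along the stretch does S3-C1 reach its midpoint? S3-C1 is half changed at 52% of the stretch of the path in which the bonds change.

How high does the transition state stand? The calculation gives a 34.1 kcal/mol barrier above the minimum at the reactant end of the path, in electronic energy at ωB97M-V/def2-TZVP//B3LYP-D3(BJ)/def2-SVP in the gas phase. Beside it stands a 26.6 kcal/mol barrier above the minimum at the reactant end of the path, in electronic energy at B3LYP-D3(BJ)/def2-SVP in the gas phase. The blind forecast of 32.0 kcal/mol for the barrier in electronic energy above the minimum at the reactant end of the path at B3LYP-D3(BJ)/def2-SVP in the gas phase came out 5.4 kcal/mol too high. The blind forecast that the path would run in one stage holds: the path runs in one stage.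

S3-C1 is again the bond to look at: at 100% of the stretch of the path in which the bonds change, the electronic energy at B3LYP-D3(BJ)/def2-SVP in the gas phase is 25.0 kcal/mol above the minimum at the reactant end of the path, with S3-C1 at 2.87 Å (bond order 0.12). The path goes on beyond the point at 100% of that stretch: the energy there is still 3.5 kcal/mol above the minimum at the product end of the path. The step comes to a 21.5 kcal/mol reaction energy between the minima at the two ends of the path, in electronic energy at B3LYP-D3(BJ)/def2-SVP in the gas phase.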